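`C[C@@:7]12C[C@@H](C(=O)C(F)(F)F)[C@@H:8]([N:2]=[N:1]1)[N:4]=[N:6]2>>C[C:7]1=[N:1][N:2]=[CH:8][C@H](C(=O)C(F)(F)F)C1.[N:4]#[N:6]`

`C[C@@H]1C[C@:7]2(C)[N:1]=[N:2][C@H:8]1[N:4]=[N:6]2>>C[C@@H]1C[C:7](C)=[N:1][N:2]=[CH:8]1.[N:4]#[N:6]`

The two reactions shown share their class: either one, taken from left to right as drawn, is a retro-Diels-Alder loss of dinitrogen from the bridged adduct of an azine and an alkene or allene.

One group separates the two structures: the trifluoroacetyl member has a trifluoroacetyl group where the methyl member has a methyl group. On the left-hand side of each reaction stands a single bridged bicycle. Its bridgehead carbons, C7 and C8, are linked by three bridges: one through N1 and N2, one through N6 and N4, and one through two carbons. Each nitrogen bridge has a nitrogen-nitrogen double bond. C7 carries the methylene end of the carbon bridge, and C8 carries the end with the changed group.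

The right-hand side has two molecules: a six-membered ring and dinitrogen. The ring runs from C7 through N1 and N2 to C8, then closes through the two carbons of the former carbon bridge.

In both members, C7-N6 and N4-C8 break, which frees N4 and N6 as dinitrogen. N6-N4 rises to a triple bond. C7-N1 and C8-N2 each rise to a double bond, and N2-N1 drops to a single bond.

The changed group sits on the carbon bonded directly to C8, on the left-hand and right-hand sides alike. The trifluoroacetyl group is attached there through its carbonyl carbon. The methylene carbon stands between that ring carbon and C7.

Lower means further towards the negative; at 1.0 kcal/mol or less apart, two reaction energies are too close to call; right-hand side less left-hand side, taken between the separate, relaxed molecules of the two sides: that is either member's reaction energy; the four reaction energies are electronic energies, computed for the gas phase; structures are not part of the comparison: reactants and products are those optimised at B3LYP-D3(BJ)/def2-SVP for both levels.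

At B3LYP-D3(BJ)/def2-SVP the trifluoroacetyl member shows a reaction energy of -34.0 kcal/mol, the methyl member one of -32.2 kcal/mol; the difference comes to 1.8 kcal/mol, and the lower value belongs to the trifluoroacetyl member.

At ωB97M-V/def2-TZVP the reaction energy of the trifluoroacetyl member is -37.0 kcal/mol and that of the methyl member -35.6 kcal/mol; the trifluoroacetyl member's reaction energy is the lower of the two, by 1.4 kcal/mol.

On paper, the methyl member's reaction forwards and the trifluoroacetyl member's backwards add up to an exchange, whose energy is the methyl member's reaction energy less the trifluoroacetyl member's.

The shifts from B3LYP-D3(BJ)/def2-SVP to ωB97M-V/def2-TZVP are -3.0 kcal/mol (the trifluoroacetyl member) and -3.4 kcal/mol (the methyl member); the difference between the two changes by 0.4 kcal/mol, from +1.8 kcal/mol to +1.4 kcal/mol.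

Within the class (416 counted pairs from 385 reactions), by size, reaction energies shift by 3.1 kcal/mol in the median and differences change by 0.2 kcal/mol; eight in ten differences change by no more than 0.5 kcal/mol; a lower member is named at B3LYP-D3(BJ)/def2-SVP in 191 pairs; at ωB97M-V/def2-TZVP that member stays lower in 168, gives way in none, and the call is too close in 23; this pair is one of the pairs counted for the class.

Given a further pair from this class, the difference at ωB97M-V/def2-TZVP can be put equal to the one at B3LYP-D3(BJ)/def2-SVP, a rule that is off by 0.5 kcal/mol or less eight times out of ten; of the 191 ranked pairs the ranking survives in 168; a difference changes by 0.2 kcal/mol in the median, a reaction energy on its own shifts by 3.1 kcal/mol: at least twice as much; agreement between the two settings is counted; the accuracy of either level is a separate matter.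

Held against that rule, this pair's difference changes by 0.4 kcal/mol, within the rule's 0.5 kcal/mol; at B3LYP-D3(BJ)/def2-SVP as at ωB97M-V/def2-TZVP, the lower reaction energy belongs to the trifluoroacetyl member.

How often such an estimate holds was counted on some computed cases of the class; for further cases it may hold less often.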